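A: The forecaster saw the two drawn structures, the list of changing bonds, the level and the medium, and no number of the calculation. The reactant is `C[C:4]1=[C:8](N)[CH2:5][NH:7]1`, a four-membered ring of N7, C4, C8 and C5, with a methyl group on C4 and an amino group on C8. The product is `[H]/[N:7]=[C:4](/C)[C:8](N)=[CH2:5]`, an open chain.

B: What changes between the two drawings?

A: C5-N7 breaks. C8-C5 rises to a double bond, C8-C4 drops to a single bond, and C4-N7 rises to a double bond. Nothing new forms.

B: How did the forecaster come to a barrier?

A: The forecaster reasoned that the amino group on C8 would push electron density toward C5 as the breaking bond loosens. It reasoned that a carbon-nitrogen bond is weaker than a carbon-carbon bond, so the barrier should lie below that of an all-carbon ring of the same size.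

B: And the breaking bond at the saddle point?

A: It was expected to be stretched beyond a single bond but not severed. The forecaster argued that a carbon-nitrogen bond is short to begin with, so its stretched length should be short as well.

B: The look of the transition state?

A: The forecaster thought that energy would be released while the barrier stayed considerable. It reasoned that a twist of the two ring termini would have to be partly done, so the transition state should be central.

The RGD1 data set gives the saddle point and the energies: electronic energies at B3LYP-D3/TZVP in the gas phase, each side as the set optimised it. Ours, on the set's geometries, are the bond orders (Wiberg, IAO basis) and the IAO charges, at B3LYP-D3(BJ)/def2-SVP. The set assigned the saddle point to this reaction with a trained classifier, and it reports no path followed from it at a DFT level. In the set the step runs the other way round, from the side told here as the product; the barrier at the set's level is counted from the set's own energies of the saddle point and of the side told here as the reactant.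

B: Geometry, then. How long is the breaking bond?

A: The optimised saddle point, in which the reacting atoms form a ring of four, has C5-N7 measuring 2.02 Å at the transition state. On that distance, the forecast of 2.05 Å for C5-N7 was 0.03 Å too long, which counts as a hit.

B: What do the bond orders say about the same picture?

A: They show C5-N7 with a bond order of 0.63, with C8-C5 with a bond order of 1.27. Around the rest of the ring stand C8-C4 with a bond order of 1.43 and C4-N7 with a bond order of 1.38.

B: As a share of its change?

A: C5-N7 has made 39% of its change in bond order. Regarding the position of the saddle point, the blind forecast that the transition state would be central does not hold: the saddle point is early.

B: Now the energies. What separates the two sides?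

A: The calculation gives a -25.2 kcal/mol reaction energy. The way back has a reverse barrier of 51.9 kcal/mol above the product.

B: And the ring opening itself?

A: It has a barrier above the reactant that comes to 26.7 kcal/mol. The blind forecast of 27.0 kcal/mol for the barrier was 0.3 kcal/mol too high, which counts as a hit.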